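Student: How does the three-membered ring in `O=C(O)[C@H]1[CH-][N@H+]1O` open, and how high is the step along the way?

Let us begin with what the drawing itself tells us. With labels the reactant is `O=C(O)[C@H:7]1[CH-:8][N@H+:9]1O`. The ring as drawn has three members: C7, C8 and N9. C7 carries a hydrogen and the carboxylic acid group. C8 carries one hydrogen and a formal negative charge. N9 carries a hydrogen, a hydroxyl group and a formal positive charge. The two formal charges therefore sit on neighbouring ring atoms, and the molecule as a whole is neutral.

Now the product, `O=C(O)/[CH:7]=[CH:8]\[NH:9]O`. It is an open chain. C7 and C8 are still joined, and C8 and N9 are still joined. The product is drawn free of formal charges. N9 keeps its hydrogen and its hydroxyl group, and C7 keeps the acid group. Comparing the two drawings, N9-C7 breaks, and C8-C7 rises to a double bond. No atom leaves and none arrives, so the whole event is a reshuffling within these three atoms.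

That leaves questions which the drawings cannot settle. How long is the breaking bond at the start of the change, and what does the energy do there? Where on the path does the top lie? How high is it? And how does the molecule stand once the top has been passed?

Two conventions are needed to read what comes. For the energies, energies are given in electronic energy at B3LYP-D3(BJ)/def2-SVP in the gas phase, unless something else is named, and a barrier is counted from the minimum at the reactant end of the path. For the bonds, bond orders are Wiberg bond orders in the IAO basis.

Start at the reactant end and look at the ring bond between nitrogen and the carbon that bears the acid group. In the calculation, 2% into the stretch of the path in which the bonds change, the electronic energy at B3LYP-D3(BJ)/def2-SVP in the gas phase stands at 1.5 kcal/mol above the minimum at the reactant end of the path; N9-C7 is 1.54 Å long (bond order 0.83).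

The next thing to ask is where the top of the path lies. According to the computed path, the transition state comes at 31% of the stretch of the path in which the bonds change. In terms of the bonds, judged by how far the bond changes have come, the transition state is early.

How high is that top? The path's own energies give a 5.5 kcal/mol barrier in electronic energy above the minimum at the reactant end of the path at B3LYP-D3(BJ)/def2-SVP in the gas phase. A second evaluation on the same geometries yields a 9.1 kcal/mol barrier in electronic energy above the minimum at the reactant end of the path at ωB97M-V/def2-TZVP//B3LYP-D3(BJ)/def2-SVP in the gas phase.

You may also ask whether there is a resting place somewhere between ring and chain. On this point the path runs in one stage.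

Keep watching the same bond, now asking when it passes the midpoint of its change. The computed bond orders show that N9-C7 reaches half of its change at 44% of the stretch of the path in which the bonds change.

Finally, move on toward the product end and look once again at the distance between N9 and C7, at its bond order and at the energy. There, 74% into the stretch of the path in which the bonds change, the electronic energy at B3LYP-D3(BJ)/def2-SVP in the gas phase stands at 10.1 kcal/mol below the minimum at the reactant end of the path; N9-C7 is 2.01 Å long (bond order 0.26).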